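A: On seeing `C[c:5]1[cH:2][n:7][c:3](N)o1` go to `C[C@@:5]12[CH:2]=[N:7][C@:3]1(N)O2`, the forecaster thought first of what the product would cost. C5 and C3 both sit next to the ring oxygen. The bond C5-C3 forms across the five-membered ring. With the oxygen it closes a three-membered ring, and that ring shares the new bond with a four-membered ring holding C2 and N7.

B: And what did it make of that skeleton?

A: The forecaster reasoned that the flat, delocalized ring would give up its delocalization for two small fused rings. It expected the product to lie high above the reactant. From there the forecaster inferred that the transition state should come late and that the barrier should be high.

B: Did it count on the substituents?

A: The forecaster judged that the amino group on C3 would, if anything, stabilize the starting ring. It thought the methyl group on C5 would be close to a spectator. The forecaster concluded that no group would ease the way to the bicycle.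

B: And the geometry at the saddle point?

A: The forecaster argued that a product-like transition state should already have the two carbons drawn well toward each other.

B: Then the geometry first. Where does the new bond stand?

A: The calculation gives a C5-C3 distance of 1.73 Å at the transition state, and a C5-C3 distance of 1.47 Å at the product end of the path.

B: A distance alone says little about bonding. What of the bond orders?

A: A convention before that: the charges are IAO charges and the bond orders are of Wiberg's kind, in the IAO basis, at B3LYP-D3(BJ)/def2-SVP. The calculation then gives a bond order of 0.47 for C5-C3 at the transition state, and C5-C3 stands at 48% of its change in bond order.

B: And the other ring bonds that change?

A: At the same point the calculation finds a bond order of 1.16 for C5-C2, a bond order of 1.63 for C2-N7 and a bond order of 0.97 for N7-C3. As for the course of the path, along the path the bonds change in one stage.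

B: Do the two carbons that join carry different charge?

A: For C5 the calculation gives 0.12 e on C5 at the reactant end of the path and -0.05 e on C5 at the transition state. For C3 it gives 0.41 e on C3 at the reactant end of the path and 0.53 e on C3 at the transition state.

B: Now the energies. On what footing?

A: Here energies are given in electronic energy at ωB97M-V/def2-TZVP//B3LYP-D3(BJ)/def2-SVP in the gas phase, unless something else is named, and a barrier is counted from the minimum at the reactant end of the path. The calculation gives a reaction energy of 72.3 kcal/mol in electronic energy between the minima at the two ends of the path at ωB97M-V/def2-TZVP//B3LYP-D3(BJ)/def2-SVP in the gas phase.

B: And the climb to the saddle point?

A: The calculation gives a barrier of 86.6 kcal/mol in electronic energy above the minimum at the reactant end of the path at ωB97M-V/def2-TZVP//B3LYP-D3(BJ)/def2-SVP in the gas phase.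

B: Then guess by guess. The height?

A: On the height, the blind forecast of 64.0 kcal/mol for the barrier in electronic energy above the minimum at the reactant end of the path at ωB97M-V/def2-TZVP//B3LYP-D3(BJ)/def2-SVP in the gas phase came out 22.6 kcal/mol too low.

B: The place of the transition state along the path?

A: On that point, the blind forecast that the transition state would be late does not hold: the transition state is central.

B: And the length of the new bond?

A: On the length, the blind forecast of 1.92 Å for C5-C3 at the transition state came out 0.19 Å too long.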